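Exam question: in the step `COc1cccc([C@@:2]2(C)[CH2:1][N:7](C)[C:6]2=O)c1>>COc1cccc([C:2](C)=[CH2:1])c1.C[N:7]=[C:6]=O`, which bonds change between which atoms, what is the barrier of the step, and how far is that barrier corrected between two kinds of energy?

Two bonds have to break, C2-C6 and C1-N7, while C2 with C1 and N7 with C6 are already joined in the reactant, by single bonds.

As drawn, from left to right, this step is a [2+2] cycloreversion of a beta-lactam to an alkene and an isocyanate.

The reactant `COc1cccc([C@@:2]2(C)[CH2:1][N:7](C)[C:6]2=O)c1` is a lactam with a four-membered ring made of C2, C1, N7 and C6. C6 is the carbonyl carbon of the ring: it carries an oxygen by a double bond outside the ring and is bonded to N7 as the carbon of an amide. N7 is the amide nitrogen, and it carries a methyl group. C1 is a methylene carbon with two hydrogens. C2 is a quaternary stereocentre that carries a methyl group and a phenyl ring, and that phenyl ring has a methoxy group meta to C2. The two bonds that break share no atom and lie opposite each other in the ring.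

Two molecules result. C2-C1 rises to a double bond, and N7-C6 rises to a double bond. In the alkene `[CH2:1]=[C:2](C)c1cccc(OC)c1`, C2 bears the methyl group and the phenyl ring, C1 is a methylene end, and the stereocentre is gone. In the isocyanate `C[N:7]=[C:6]=O`, C6 bears double bonds to N7 and to oxygen, and N7 bears its methyl group.

The two barriers are taken from the reactant at its lowest located minimum; one level serves throughout, B3LYP-D3(BJ)/def2-SVP, for geometries and harmonic frequencies too; free energies are for an ideal gas at 1 atm, 298.15 K; in this class one molecule passes through the saddle point.

The Gibbs free energy of activation is the electronic barrier plus the changes in zero-point energy and thermal enthalpy, plus the entropy term, which is minus the temperature times the change in entropy.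

The correction of -4.5 kcal/mol carries this step's electronic barrier, 59.3 kcal/mol, to the barrier in free energy, 54.8 kcal/mol.

The entropy term alone comes to -1.7 kcal/mol: a single molecule keeps its translation and nearly all its rotation on the way to the saddle point.

-3.9 kcal/mol is the median correction over 46 of the class's steps, and -4.8 kcal/mol to -2.3 kcal/mol holds four in five of them; the step told here lies inside that range.

For a further step of the class: its electronic barrier less 3.9 kcal/mol, margin 1.6 kcal/mol: enough in at least four of five counted steps.

Tried on this step: 59.3 kcal/mol with 3.9 kcal/mol taken off comes to 55.4 kcal/mol; the calculation gives 54.8 kcal/mol: 0.6 kcal/mol off, inside the margin.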